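Student: How high is the barrier of this step, and how can one saddle point carry several different numbers?

Tutor: Look at the drawing: `C[C:9](=[CH2:1])[C:6](F)=[CH2:5].C1CC([CH:3]=[O:7])C1>>C[C:9]1=[C:6](F)[CH2:5][O:7][C@@H:3](C2CCC2)[CH2:1]1`. In the diene a methyl group sits on C9 and a fluorine on C6, the two inner carbons. C1 stands next to the methyl-bearing C9, and C5 stands next to the fluorine-bearing C6; both ends are bare methylene carbons. In the aldehyde a cyclobutyl group sits on C3, the carbon double-bonded to O7. As drawn, C1-C3 and C5-O7 form and close a six-membered ring, while C3-O7, C1-C9 and C6-C5 each drop to a single bond and C9-C6 rises to a double bond.

As drawn, from left to right, this step is a hetero-Diels-Alder reaction of a diene with a heterodienophile.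

The forecaster reasoned that an unactivated aldehyde meeting an unactivated diene in the gas phase should face a relatively high barrier. The forecaster expected it to lie somewhat above that of a typical all-carbon cycloaddition. The forecaster argued that two pi bonds would become two single bonds and a ring. It reasoned that the strong carbon-oxygen pi bond should release less energy than in the all-carbon case, yet the step should still run clearly downhill. It also expected the fluorine on the new vinyl carbon to stabilise the product slightly.

Now we need a convention for the numbers: unless the sentence names something else, read every energy as electronic energy at ωB97M-V/def2-TZVP on geometries from B3LYP-D3(BJ)/def2-SVP in the gas phase and every barrier as measured from the separated molecules. This step's numbers are for its exo transition state. The calculation gives this step a barrier of 28.3 kcal/mol in electronic energy above the separated molecules at ωB97M-V/def2-TZVP//B3LYP-D3(BJ)/def2-SVP in the gas phase. On the height of the climb, the blind forecast of 26.0 kcal/mol for the barrier in electronic energy above the separated molecules at ωB97M-V/def2-TZVP//B3LYP-D3(BJ)/def2-SVP in the gas phase turned out 2.3 kcal/mol too low.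

Your second question comes next. We keep the same saddle point and change the kind of energy. The vibrations enter with a barrier of 29.6 kcal/mol in electronic energy with zero-point energy above the separated molecules at ωB97M-V/def2-TZVP//B3LYP-D3(BJ)/def2-SVP in the gas phase. Next comes a barrier of 29.0 kcal/mol in enthalpy above the separated molecules at ωB97M-V/def2-TZVP//B3LYP-D3(BJ)/def2-SVP in the gas phase. The thermal picture is completed by a barrier of 42.4 kcal/mol in free energy (harmonic, 1 atm) above the separated molecules at ωB97M-V/def2-TZVP//B3LYP-D3(BJ)/def2-SVP in the gas phase.

The soft vibrations can be handled another way. The treatment of low modes after Grimme gives each vibration an entropy between that of a harmonic oscillator and that of a free rotor, closer to the rotor the softer the vibration, and it leaves zero-point energy and enthalpy harmonic. Treated in this way, the saddle point stands at a barrier of 43.0 kcal/mol in free energy (low modes after Grimme, 1 atm) above the separated molecules at ωB97M-V/def2-TZVP//B3LYP-D3(BJ)/def2-SVP in the gas phase.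

The standard state is the last choice on our list. With that change the same treatment gives a barrier of 41.1 kcal/mol in free energy (low modes after Grimme, 1 M) above the separated molecules at ωB97M-V/def2-TZVP//B3LYP-D3(BJ)/def2-SVP in the gas phase. Its harmonic partner is a barrier of 40.5 kcal/mol in free energy (harmonic, 1 M) above the separated molecules at ωB97M-V/def2-TZVP//B3LYP-D3(BJ)/def2-SVP in the gas phase.

Now for where the step leads. The path ends on a reaction energy that comes to -24.6 kcal/mol in electronic energy between the minima at the two ends of the path at ωB97M-V/def2-TZVP//B3LYP-D3(BJ)/def2-SVP in the gas phase. Its two ends also show a reaction energy that comes to -23.1 kcal/mol in electronic energy between the minima at the two ends of the path at B3LYP-D3(BJ)/def2-SVP in the gas phase. Last comes a reaction energy that comes to -27.4 kcal/mol in electronic energy between the separate, relaxed molecules of the two sides at ωB97M-V/def2-TZVP//B3LYP-D3(BJ)/def2-SVP in the gas phase. The blind forecast of -20.0 kcal/mol for the reaction energy in electronic energy between the separate, relaxed molecules of the two sides at ωB97M-V/def2-TZVP//B3LYP-D3(BJ)/def2-SVP in the gas phase turned out 7.4 kcal/mol too high.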